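`COC[n:9]1[n:2][c:3](-c2ccccc2)[o:8][c:1]1=O`

C3-O8 and N9-C1 are the two bonds that have to break in `COC[n:9]1[n:2][c:3](-c2ccccc2)[o:8][c:1]1=O>>COC[N-:9][N+:2]#[C:3]c1ccccc1.O=[C:1]=[O:8]`, and no new bond is drawn between any two atoms. The reactant `COC[n:9]1[n:2][c:3](-c2ccccc2)[o:8][c:1]1=O` holds a five-membered ring. The phenyl group stands on C3 and the methoxymethyl group on N9. Both bonds lie in the ring, so cutting them opens it and divides it into two pieces. C1 departs with O8 and its carbonyl oxygen as `O=[C:1]=[O:8]`, and the remaining atoms make up `COC[N-:9][N+:2]#[C:3]c1ccccc1`. In the drawing, C1-O8 rises to a double bond and C3-N2 rises to a triple bond. As drawn, from left to right, this step is a loss of carbon dioxide from a 1,3,4-oxadiazol-2(3H)-one to a nitrile imine.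

How high is the saddle point between these structures? Unless something else is named, an energy here is an electronic energy at ωB97M-V/def2-TZVP on geometries from B3LYP-D3(BJ)/def2-SVP in the gas phase, and a barrier is counted from the reactant at its lowest located minimum. For this step, the calculation arrives at a barrier in electronic energy above the reactant at its lowest located minimum at ωB97M-V/def2-TZVP//B3LYP-D3(BJ)/def2-SVP in the gas phase that comes to 57.8 kcal/mol.

From where else can that height be counted? The left side of the drawn reaction holds one molecule, so there are two partners to separate on the right side alone. The minimum at the reactant end of the path is a starting point of its own, and this step has a barrier in electronic energy above the minimum at the reactant end of the path at ωB97M-V/def2-TZVP//B3LYP-D3(BJ)/def2-SVP in the gas phase that comes to 57.8 kcal/mol.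

What do other levels make of the same geometries? Keeping the structures of the saddle point and of the minima on both sides as B3LYP-D3(BJ)/def2-SVP gave them, the barrier in electronic energy above the reactant at its lowest located minimum in the gas phase is 52.2 kcal/mol at B3LYP-D3(BJ)/def2-SVP, 55.3 kcal/mol at M06-2X/6-311+G(d,p), 57.0 kcal/mol at ωB97X-D/def2-TZVP and 57.8 kcal/mol at ωB97M-V/def2-TZVP. Set against the level of the geometries, going from B3LYP-D3(BJ)/def2-SVP to M06-2X/6-311+G(d,p)//B3LYP-D3(BJ)/def2-SVP, in electronic energy in the gas phase, raises the barrier, counted from the reactant at its lowest located minimum, by 3.1 kcal/mol. The second comparison is with a triple-zeta calculation on those structures: going from B3LYP-D3(BJ)/def2-SVP to ωB97X-D/def2-TZVP//B3LYP-D3(BJ)/def2-SVP, in electronic energy in the gas phase, raises the barrier, counted from the reactant at its lowest located minimum, by 4.8 kcal/mol.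

What does a surrounding medium do to the barrier? One solvent comes first, under two continuum models. Going from the gas phase to a conductor-like polarizable continuum model of toluene at B3LYP-D3(BJ)/def2-SVP, in electronic energy, lowers the barrier, counted from the reactant at its lowest located minimum, by 1.9 kcal/mol. With the other model of that solvent, going from the gas phase to the SMD (solvation model based on density) continuum model of toluene at B3LYP-D3(BJ)/def2-SVP, in electronic energy, lowers the barrier, counted from the reactant at its lowest located minimum, by 1.5 kcal/mol. The second solvent is treated in the same way. Going from the gas phase to a conductor-like polarizable continuum model of acetonitrile at B3LYP-D3(BJ)/def2-SVP, in electronic energy, lowers the barrier, counted from the reactant at its lowest located minimum, by 3.6 kcal/mol. Its other model completes the comparison: going from the gas phase to the SMD (solvation model based on density) continuum model of acetonitrile at B3LYP-D3(BJ)/def2-SVP, in electronic energy, lowers the barrier, counted from the reactant at its lowest located minimum, by 2.9 kcal/mol.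

Where does the step lead, once both ring bonds are gone? The step has a 40.8 kcal/mol reaction energy in electronic energy between the minima at the two ends of the path at B3LYP-D3(BJ)/def2-SVP in the gas phase. It also has a 47.3 kcal/mol reaction energy in electronic energy between the minima at the two ends of the path at ωB97M-V/def2-TZVP//B3LYP-D3(BJ)/def2-SVP in the gas phase.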